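`CS[C:3]([O:4][CH2:6][C:7](Cl)=[CH2:1])=[S:8]`

In the reactant, C3 carries a methylthio group, a double bond to S8 and a single bond to O4. O4 is bonded to the methylene carbon C6, and C6 to C7, which bears the chlorine and the double bond to the methylene end C1. The step as drawn is `CS[C:3]([O:4][CH2:6][C:7](Cl)=[CH2:1])=[S:8]>>CS[C:3](=[O:4])[S:8][CH2:1][C:7](Cl)=[CH2:6]`. Read from the drawing, S8-C1 forms and O4-C6 breaks. C3-O4 rises to a double bond and S8-C3 drops to a single bond. C6-C7 rises to a double bond and C7-C1 drops to a single bond. The six reacting atoms form a ring at the transition state, and its shape is a boat.

As drawn, from left to right, this step is a concerted [3,3] rearrangement of an O-allylic thiono compound to the S-allylic thiolo compound.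

The forecaster expected one stage, with a single transition state and no intermediate. The forecaster reasoned that exchanging a weak carbon-sulfur double bond for a strong carbon-oxygen double bond should make the product much more stable. It concluded that the transition state should come early, because the forming sulfur-carbon bond should be long and soft. The forecaster expected O4-C6 to change earlier than S8-C1. The forecaster argued that a boat arrangement should be less favorable than a chair, so its barrier should sit above the chair path.

From here the reaction can be followed along its path. What follows is electronic energy at B3LYP-D3(BJ)/def2-SVP in the gas phase wherever nothing else is named, with each barrier counted from the minimum at the reactant end of the path. Charges are IAO charges and bond orders are Wiberg bond orders in the IAO basis.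

With S8-C1 and O4-C6 as the two bonds to watch, at 27% of the stretch of the path in which the bonds change the electronic energy at B3LYP-D3(BJ)/def2-SVP in the gas phase is 24.8 kcal/mol above the minimum at the reactant end of the path, with S8-C1 at 2.58 Å (bond order 0.21), O4-C6 at 1.72 Å (0.64).

Where does the transition state lie? The transition state comes at 38% of the stretch of the path in which the bonds change. The blind forecast that the transition state would be early does not hold: the two forming and breaking bonds have made 43% of their change in bond order at the transition state, on average: by that measure (under 40% early, over 60% late) it is central; where it lies on the way, in per cent of the stretch, is another measure.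

How high is the barrier? The calculation arrives at a barrier of 32.3 kcal/mol in electronic energy above the minimum at the reactant end of the path at ωB97M-V/def2-TZVP//B3LYP-D3(BJ)/def2-SVP in the gas phase. Beside it stands a barrier of 27.0 kcal/mol in electronic energy above the minimum at the reactant end of the path at B3LYP-D3(BJ)/def2-SVP in the gas phase. The blind forecast of 28.0 kcal/mol for the barrier in electronic energy above the minimum at the reactant end of the path at B3LYP-D3(BJ)/def2-SVP in the gas phase was 1.0 kcal/mol too high, which counts as a hit.

Do the two bonds change together or one after the other? O4-C6 is half changed at 38% of the stretch of the path in which the bonds change. In the same stretch, S8-C1 is half changed at 49% of that stretch. On the sequence: the blind forecast that O4-C6 would change before S8-C1 along the path has the numbers leaning in its favor: they put O4-C6 ahead, though not by enough on every measure for a firm call. For the profile as a whole, the forecast that the path would run in one stage holds: the path has a single stage.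

With S8-C1 and O4-C6 in view once more, at 99% of the stretch of the path in which the bonds change the electronic energy at B3LYP-D3(BJ)/def2-SVP in the gas phase is 5.5 kcal/mol above the minimum at the reactant end of the path, with S8-C1 at 1.97 Å (bond order 0.90), O4-C6 at 2.44 Å (0.03).

At 99% of that stretch the path is not yet at its end: the energy there lies 17.2 kcal/mol above the minimum at the product end of the path. The step has a reaction energy of -11.7 kcal/mol in electronic energy between the minima at the two ends of the path at B3LYP-D3(BJ)/def2-SVP in the gas phase.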